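The bonds to be made and broken here are named by the atom labels of this reaction: `CC(C)[CH:9]=[N+:8]=[C-:3]C.[CH4:1]>>CC(C)[CH2:9][N:8]=[C:3](C)[CH3:1]`. A carbon-carbon bond forms, a carbon-hydrogen bond forms, a carbon-hydrogen bond breaks and a carbon-nitrogen double bond becomes a single bond: this pattern the step shares with the other members of its class, steps that start from two molecules, all from a public data set, all recomputed at one level. Of a structure only the changing bonds, and which of them have an atom in common, decide on membership; 10 non-hydrogen atoms is the largest member's size.

One molecule is a neutral open chain built on C9, N8 and C3, seven non-hydrogen atoms in all. N8 stands in the middle, with a double bond to each of the two carbons and a formal plus charge. C3 is the end with the formal minus charge; besides N8 it bears a methyl group and no hydrogen. C9 is the other end; besides N8 it bears one hydrogen and an isopropyl group. The other molecule is methane, with C1 as its carbon and H1 as the one hydrogen of its four that reacts. C1-H1 breaks. C1-C3 forms at the end with the minus charge, and C9-H1 forms at the opposite end of the chain. C9-N8 drops to a single bond. The product is an uncharged imine: C3 now bears two methyl groups, C1 being the new one, N8 bears no charge, and C9 bears two hydrogens, the former H1 being the new one, beside its isopropyl group.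

The two barriers are taken from the separated molecules; one level serves throughout, B3LYP-D3(BJ)/def2-SVP, for geometries and harmonic frequencies too; free energies are for ideal gases at 1 atm each, 298.15 K; in this class two molecules meet at the saddle point. A Gibbs free energy of activation adds to the electronic barrier the changes in zero-point energy, thermal enthalpy and, times minus the temperature, entropy. For this step the calculation gives 39.2 kcal/mol in electronic energy and 47.1 kcal/mol in free energy: its correction is +7.9 kcal/mol. Two molecules become one unit at the saddle point, so free motion turns into vibration: the entropy term alone comes to +9.8 kcal/mol. 64 of this class's steps give a median correction of +9.7 kcal/mol; their middle four fifths span +8.0 kcal/mol to +11.4 kcal/mol; the step told here lies under that range. To estimate a further step of this class, add 9.7 kcal/mol to its electronic barrier and expect to be within 1.7 kcal/mol, as for at least four in five counted steps. For this step the sum is 48.9 kcal/mol, the computed barrier 47.1 kcal/mol: a gap of 1.8 kcal/mol, outside the margin.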